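`C=C/[C:5](N)=[C:7](/[C:9](=O)O)[NH2:2]`

C5 bears a vinyl group and an amino group, and C7 bears a carboxyl group, through C9, and the amino nitrogen N2, in the reaction `C=C/[C:5](N)=[C:7](/[C:9](=O)O)[NH2:2]>>C=C[C:5](N)([C:9](=O)O)[C-:7]=[NH2+:2]`. Steps of two public data sets, computed anew, with the same pattern of forming, breaking and order-changing bonds between the same elements make up its class. The reactant is a neutral, open-chain acid with no formal charges. C5 and C7 are joined by a double bond, and the vinyl double bond stands next to it on C5, so two carbon-carbon double bonds are separated by one single bond. C5 and C7 each carry three neighbours and no hydrogen, and the other amino group, on C5, has no label. In this step the carboxyl group passes from C7 to the neighbouring carbon C5. The C9-C7 bond breaks and the C9-C5 bond forms, and C9 keeps its carbonyl oxygen and its hydroxyl group. The C7-C5 bond drops to a single bond and the C7-N2 bond rises to a double bond. No hydrogen changes its atom: N2 holds two hydrogens on both sides of the arrow. Neither drawn structure contains a ring. At the saddle point three of the four labelled atoms, C5, C7 and C9, form a ring, and the bond C7-N2 lies outside it. In the product C5 is a saturated carbon with four single bonds, to the vinyl group, the amino group, C9 and C7. C7 now has two neighbours, C5 and N2, and bears a formal negative charge; N2 bears a formal positive charge, so the molecule stays neutral overall. On geometries from B3LYP-D3(BJ)/def2-SVP throughout: electronic energies in the gas phase, with barriers from the minimum at the reactant end of the path. 62.5 kcal/mol at M06-2X/def2-TZVP, 60.9 kcal/mol at ωB97M-V/def2-TZVP: this step's barrier moves by -1.6 kcal/mol between the two. Of its class 116 steps are computed alike: for them that move has a median of -0.3 kcal/mol, and eight of ten lie between -1.1 kcal/mol and +0.6 kcal/mol: this step lies under the lower end of that span. Between M06-2X/def2-TZVP and ωB97M-V/def2-TZVP the class's median move is small, -0.3 kcal/mol: on a next step of this class computed alike it is the allowance that counts: 0.9 kcal/mol around the barrier at M06-2X/def2-TZVP with the median added, as in eight of ten or more of these steps. For this step the sum did not come within the allowance: 62.2 kcal/mol, 1.3 kcal/mol from its barrier at ωB97M-V/def2-TZVP; taken as it is, the barrier at M06-2X/def2-TZVP misses that at ωB97M-V/def2-TZVP by 1.6 kcal/mol; this step is one of the 116 steps counted.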